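Let us start with what is drawn on the board: `O=[C:8]=[C:1](F)F.CC[C:2]#[C:7]C(=O)C(F)(F)F>>CC[C:2]1=[C:7](C(=O)C(F)(F)F)[C:8](=O)[C:1]1(F)F`. C1 carries two fluorine atoms and is doubly bonded to C8, and C8 in turn carries a doubly bonded oxygen. On the other molecule, C2 and C7 share a triple bond. C2 bears an ethyl group, and C7 bears a carbonyl group whose carbon also holds a trifluoromethyl group. Partner A is `O=[C:8]=[C:1](F)F`, which bears C1 and C8, and partner B is `CC[C:2]#[C:7]C(=O)C(F)(F)F`, which bears C2 and C7. The step drawn here, read from left to right, is a [2+2] cycloaddition of a ketene with an alkyne to a cyclobutenone.

Reading the two sides against each other, we see two new bonds to make, C1-C2 and C8-C7. C1-C8 drops to a single bond, and C7-C2 drops to a double bond. The product, `CCC1=C(C(=O)C(F)(F)F)C(=O)C1(F)F`, carries a four-membered ring. We have several open questions. Do the two new bonds grow together, or does one of them run ahead? How much charge passes between the partners, and in which direction? What does it cost to bend each partner out of its resting shape? And how high is the climb?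

Let us go to the transition state and take the bonds in hand there. Bond orders are Wiberg bond orders in the IAO basis and charges are IAO charges, at B3LYP-D3(BJ)/def2-SVP. The optimised structure has C1-C2 at 2.90 Å and C8-C7 at 1.98 Å at the transition state. The two new bonds end up as C1-C2 measuring 1.53 Å at the product end of the path and C8-C7 measuring 1.51 Å. Back at the saddle point, we read C8-C7 with a bond order of 0.32 at the transition state and C1-C2 with a bond order of 0.08. The two bonds already present in the partners stand there as C1-C8 with a bond order of 1.47 and C7-C2 with a bond order of 2.36. At the transition state, C1-C2 is less advanced than C8-C7. Placed on a scale from reactant to product, C8-C7 stands at 32% of its change in bond order at the transition state, and C1-C2 stands at 9% of its change in bond order. Where does this point lie on the path as a whole? On average the two forming bonds stand at 20% of their change in bond order, and the transition state is early.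

Now the direction of the charge. Partner B has given up 0.17 e of charge at the transition state, and partner A has taken up 0.17 e of charge at the transition state. Turning to the frontier orbitals, the gap from the HOMO of partner A to the LUMO of partner B at B3LYP-D3(BJ)/def2-SVP, 4.2 eV, is smaller than the gap from the HOMO of partner B to the LUMO of partner A at B3LYP-D3(BJ)/def2-SVP, 5.2 eV.

How high is the climb, then? Unless something else is named, barriers are counted from the complex of the two partners and given in electronic energy, in the gas phase, at ωB97M-V/def2-TZVP//B3LYP-D3(BJ)/def2-SVP. The calculation gives a barrier of 12.8 kcal/mol above the complex of the two partners, in electronic energy at ωB97M-V/def2-TZVP//B3LYP-D3(BJ)/def2-SVP in the gas phase.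

What does the bending of each partner cost, and what do the partners gain from their contact? The 11.8 kcal/mol of electronic energy to distort partner A, the 3.8 kcal/mol of electronic energy to distort partner B and the electronic interaction energy of -12.3 kcal/mol between them add up to the barrier of 3.3 kcal/mol in electronic energy above the separated molecules at B3LYP-D3(BJ)/def2-SVP in the gas phase.

And where does the step end? Next comes a reaction energy that comes to -66.4 kcal/mol between the minima at the two ends of the path, in electronic energy at ωB97M-V/def2-TZVP//B3LYP-D3(BJ)/def2-SVP in the gas phase.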